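`C[C:2](C)=[CH:7][N+](=O)[O-].C1CC1[C:3](=[O:9])[O:8][OH:4]>>C[C:2]1(C)[C@@H:7]([N+](=O)[O-])[O:4]1.C1CC1[C:3]([OH:9])=[O:8]`

`C[C:2](C)=[CH:7]C(F)(F)F.C1CC1[C:3](=[O:9])[O:8][OH:4]>>C[C:2]1(C)[C@@H:7](C(F)(F)F)[O:4]1.C1CC1[C:3]([OH:9])=[O:8]`

The two reactions drawn here belong to one class: read from left to right, each is an epoxidation of an alkene by a peracid (the Prilezhaev reaction).

The two alkenes differ in the group on C7: a nitro group in the nitro member, a trifluoromethyl group in the trifluoromethyl member. C7 is one of the two carbons of the double bond, so the changed group sits directly on an atom that takes a new bond to oxygen. C7 also bears one hydrogen, and C2, at the other end of the double bond, bears two methyl groups.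

The peracid is the same in both reactions. A cyclopropane ring carries C3, which is double-bonded to O9 and single-bonded to O8. O8 is joined to O4, and O4 carries H4.

The bond changes are also the same in both. Three bonds form: C2-O4, C7-O4 and H4-O9. Two bonds break: O4-O8 and O4-H4. The C2-C7 bond drops to a single bond, the C3-O9 bond drops to a single bond, and the O8-C3 bond rises to a double bond.

The alkene ends up as an epoxide, a three-membered ring of C2, C7 and O4, with the nitro group or the trifluoromethyl group still on C7. The peracid ends up as cyclopropanecarboxylic acid, with the former H4 now on O9.

For either member a barrier is the height above the separated molecules; two barriers that lie 1.0 kcal/mol or less apart count as too close to call; all barriers here are electronic energies in the gas phase; each structure is the one optimised at B3LYP-D3(BJ)/def2-SVP, whatever the level of its energy.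

At M06-2X/def2-TZVP the barrier is 33.5 kcal/mol for the nitro member and 29.9 kcal/mol for the trifluoromethyl member: the trifluoromethyl member has the lower one, by 3.6 kcal/mol.

The barriers at ωB97M-V/def2-TZVP are 29.3 kcal/mol for the nitro member and 25.4 kcal/mol for the trifluoromethyl member: the two lie 3.9 kcal/mol apart, and the trifluoromethyl member has the lower barrier.

The change from M06-2X/def2-TZVP to ωB97M-V/def2-TZVP moves the nitro member's barrier by -4.2 kcal/mol and the trifluoromethyl member's by -4.5 kcal/mol; the gap between the two, counted as the trifluoromethyl member's barrier less the nitro member's, changes from -3.6 kcal/mol to -3.9 kcal/mol, by 0.3 kcal/mol.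

Across 570 counted pairs of 412 reactions in this class, 4.1 kcal/mol is the median size of a barrier's move and 0.2 kcal/mol that of a gap's; eight of ten gaps move by 0.5 kcal/mol or less; where the gap is called at M06-2X/def2-TZVP, in 443 pairs, the order holds at ωB97M-V/def2-TZVP in 422, turns in none and is too close to call in 21; the count holds this pair too.

For a further pair of this class, the estimate of the gap at ωB97M-V/def2-TZVP is the gap at M06-2X/def2-TZVP, to within 0.5 kcal/mol in eight cases of ten; against a gap's 0.2 kcal/mol, a barrier's own median move is 4.1 kcal/mol: twice as much or more; what is counted is how the change of level carries through a pair, not the error of either level.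

This pair's own move of the gap, 0.3 kcal/mol, lies within the 0.5 kcal/mol of eight in ten; and the order stands: the lower barrier is the trifluoromethyl member's at M06-2X/def2-TZVP and at ωB97M-V/def2-TZVP.

How often such an estimate holds was counted on some computed cases of the class; for further cases it may hold less often.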